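`c1c[c:2]([N:7]=[N+:5]=[N-:9])[n:8]cc1C1CCCC1`

A: The azide group sits on C2 of the pyridine ring, bonded through N7; N5 is its central nitrogen and N9 its terminal one. The ring nitrogen N8 is the direct neighbour of C2.

B: And the cyclopentyl group?

A: It stands on a ring carbon two bonds away from N8, and it is bonded to none of the labelled atoms.

B: Draw the step.

A: It runs `c1c[c:2]([N:7]=[N+:5]=[N-:9])[n:8]cc1C1CCCC1>>c1c[c:2]2[n:7][n:5][n:9][n:8]2cc1C1CCCC1`. The step drawn here, read from left to right, is an azide-tetrazole ring closure.

B: What can be read off the two sides?

A: N8-N9 forms, which joins the ring nitrogen to the terminal nitrogen of the azide group. In the reactant N5 carries a formal plus charge and N9 a formal minus charge; the product is drawn with no formal charges. The drawn product has a five-membered ring fused to a six-membered ring. The new ring runs through C2, N7, N5, N9 and N8.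

B: So C2 and N8 belong to both rings?

A: Yes, C2 and N8 stand in both. The cyclopentyl group stays on the six-membered ring on both sides.

B: Does anything enter or leave?

A: No atom does. The two sides are isomers, and one molecule reacts on its own.

B: From where do we count, and what do the bond numbers stand for?

A: Barriers are counted from the minimum at the reactant end of the path; unless something else is named they are given in electronic energy, in the gas phase, at B3LYP-D3(BJ)/def2-SVP. Bond orders are Wiberg bond orders in the IAO basis and charges are IAO charges.

B: Which bond do we watch along the path?

A: The bond to watch is N8-N9. At 27% of the stretch of the path in which the bonds change the electronic energy at B3LYP-D3(BJ)/def2-SVP in the gas phase is 18.7 kcal/mol above the minimum at the reactant end of the path, with N8-N9 at 2.20 Å (bond order 0.24).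

B: Where does the transition state lie?

A: The transition state lies at 47% of the stretch of the path in which the bonds change. Judged by how far the bond changes have come, the transition state is early.

B: How high does it stand?

A: That saddle point carries a barrier in electronic energy above the minimum at the reactant end of the path at B3LYP-D3(BJ)/def2-SVP in the gas phase that comes to 20.3 kcal/mol. Right beside it stands a barrier in electronic energy above the minimum at the reactant end of the path at ωB97M-V/def2-TZVP//B3LYP-D3(BJ)/def2-SVP in the gas phase that comes to 19.8 kcal/mol.

B: Does the path run in stages, with a minimum between its two ends?

A: The path has a single stage.

B: At which point has the bond between N8 and N9 reached the midpoint of its change?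

A: N8-N9 is half changed at 60% of the stretch of the path in which the bonds change.

B: And N8-N9 further on, toward the right-hand structure?

A: Stay with N8-N9: at 95% of the stretch of the path in which the bonds change the electronic energy at B3LYP-D3(BJ)/def2-SVP in the gas phase is 6.6 kcal/mol above the minimum at the reactant end of the path, with N8-N9 at 1.46 Å (bond order 1.07). At 95% of that stretch the path is not yet at its end: the energy there lies 6.0 kcal/mol above the minimum at the product end of the path. The step comes with a 0.6 kcal/mol reaction energy in electronic energy between the minima at the two ends of the path at B3LYP-D3(BJ)/def2-SVP in the gas phase. On the same geometries the more reliable ωB97M-V/def2-TZVP gives this step a reaction energy of -5.3 kcal/mol. In electronic energy the step is therefore downhill, not uphill.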